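Start with the groups on the reacting atoms in this drawing: `NC(=O)[CH:10]=[CH2:1].Clc1ccc([C:5](=[O:6])[O:8][OH:9])cc1>>NC(=O)[C@@H:10]1[CH2:1][O:9]1.Clc1ccc([C:5]([OH:6])=[O:8])cc1`. You can read off that C10 carries the amide group and is double-bonded to C1, a methylene end. In the other molecule, O9 holds H9 and is bonded to O8. O8 is bonded to C5, which also carries the carbonyl oxygen O6 and a benzene ring with a chlorine para to it.

The step drawn here, read from left to right, is an epoxidation of an alkene by a peracid (the Prilezhaev reaction).

Which bonds must change? Three bonds form, C1-O9, C10-O9 and H9-O6, and two break, O9-H9 and O9-O8. O9 ends up bonded to both C1 and C10, so a ring closes. As drawn, C1-C10 drops to a single bond, O8-C5 rises to a double bond and C5-O6 drops to a single bond.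

Now ask what the structures alone would lead you to expect. The forecaster reasoned that the amide group would pull electron density out of the double bond. It reasoned that an electrophilic oxygen donor would then be poorly matched to this alkene, and that the pair would react slower than an alkyl-substituted alkene. The forecaster pictured a single stage over one barrier, with O9 delivered to both alkene carbons and H9 shifted to O6. The transition state should be central, with both carbon-oxygen bonds partly formed and the peroxide bond partly broken. The forecaster expected the shift of H9 to come essentially after the transition state, so C10-O9 should change before O9-H9.

Now for the path itself. From here on, energies are given in electronic energy at B3LYP-D3(BJ)/def2-SVP in the gas phase and a barrier is counted from the complex of the two partners, unless something else is named. By bond order is meant the Wiberg bond order in the IAO basis, by charge the IAO charge.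

Begin the walk at O9 and the atoms around it: 5% into the stretch of the path in which the bonds change, the electronic energy at B3LYP-D3(BJ)/def2-SVP in the gas phase stands at 10.9 kcal/mol above the complex of the two partners; C1-O9 is 2.34 Å long (bond order 0.07), C10-O9 is 2.51 Å long (0.05), H9-O6 is 1.69 Å long (0.12), O9-H9 is 1.00 Å long (0.73), O9-O8 is 1.48 Å long (0.91).

Where does the transition state lie? The transition state is reached at 43% of the stretch of the path in which the bonds change. The blind forecast that the transition state would be central does not hold: judged by how far the bond changes have come at the transition state, 29% on average (under 40% early, over 60% late), the transition state is early; the per cent of the stretch says where it lies on the way, which is another measure.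

And how high does it stand? One figure for the height is a barrier that comes to 29.9 kcal/mol in electronic energy above the complex of the two partners at ωB97M-V/def2-TZVP//B3LYP-D3(BJ)/def2-SVP in the gas phase. The path's own figure is a barrier that comes to 20.8 kcal/mol in electronic energy above the complex of the two partners at B3LYP-D3(BJ)/def2-SVP in the gas phase. The blind forecast of 18.0 kcal/mol for the barrier in electronic energy above the complex of the two partners at B3LYP-D3(BJ)/def2-SVP in the gas phase was 2.8 kcal/mol too low.

Do the bonds change all at once, or one after another? Along the path O9-H9 lags behind O9-O8, and along the path C1-O9 changes before O9-H9. Along the path H9-O6 and O9-H9 change together. For C10-O9 set beside O9-H9, the blind forecast that C10-O9 would change before O9-H9 along the path has the numbers leaning in its favour: they put C10-O9 ahead, though not by enough on every measure for a firm call. The forecast that the path would run in one stage holds: the path runs in one stage.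

Return now to O9 and the atoms bonded to it: 76% into the stretch of the path in which the bonds change, the electronic energy at B3LYP-D3(BJ)/def2-SVP in the gas phase stands at 7.4 kcal/mol above the complex of the two partners; C1-O9 is 1.63 Å long (bond order 0.76), C10-O9 is 1.91 Å long (0.58), H9-O6 is 1.37 Å long (0.36), O9-H9 is 1.17 Å long (0.50), O9-O8 is 2.12 Å long (0.15). The path goes on beyond the point at 76% of that stretch: the energy there is still 65.1 kcal/mol above the minimum at the product end of the path. The calculation gives a -57.7 kcal/mol reaction energy in electronic energy between the minima at the two ends of the path at B3LYP-D3(BJ)/def2-SVP in the gas phase.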